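What happens to the atoms in this step, and how high is its barrier in two kinds of calculation?

Start with the groups on the reacting atoms, which you can read straight off the drawing: `O=[c:1]1[o:5][c:4](-c2cccc(-c3ccc(F)cc3)c2)[n:6][s:8]1>>O=[C:1]=[O:5].Fc1ccc(-c2cccc([C:4]#[N+:6][S-:8])c2)cc1`. As drawn, from left to right, this step is a loss of carbon dioxide from a 1,3,4-oxathiazol-2-one to a nitrile sulfide.

The reactant holds one five-membered ring, made of C1, O5, C4, N6 and S8 in that order around the ring. C1 carries the carbonyl oxygen outside the ring, and its two ring neighbours are O5 and S8. C4 lies between O5 and N6 and carries the one substituent on the ring, a benzene ring. That benzene ring has a fluorophenyl group meta to C4, with the fluorine para to the bond joining the two benzene rings. N6 and S8 bear nothing beyond their ring neighbours, and no ring atom bears a hydrogen.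

Now the bonds. Two ring bonds break: C4-O5 and S8-C1. These two are not neighbours in the ring: C1 and O5 stay bonded on one side, and C4, N6 and S8 stay bonded on the other, so the ring opens into two fragments. C1-O5 rises to a double bond, and with the carbonyl oxygen already on C1, this makes C1 the centre of carbon dioxide. C4-N6, drawn double in the ring, is drawn triple in the other product. There C4 bears the aryl group and N6, N6 carries a formal positive charge, and S8, bonded to N6 alone, carries a formal negative charge.

Counted from the reactant at its lowest located minimum: electronic energies, gas phase, geometries from B3LYP-D3(BJ)/def2-SVP throughout. The barrier of this step: 40.2 kcal/mol at M06-2X/def2-TZVP; 41.3 kcal/mol at ωB97M-V/def2-TZVP; the move, +1.1 kcal/mol. Its class, 170 steps computed alike, has a median of +1.1 kcal/mol for that change, with eight of ten from +0.7 kcal/mol to +1.2 kcal/mol: this step lies inside that span. What to allow for on a next step of this class computed alike: 0.4 kcal/mol around the barrier at M06-2X/def2-TZVP with the class's median added, as in eight of ten or more of these steps. On this step itself 40.2 kcal/mol with the median added gives 41.3 kcal/mol, 0.0 kcal/mol from the 41.3 kcal/mol at ωB97M-V/def2-TZVP: within that allowance; without the median added the miss is 1.1 kcal/mol; this step is itself among the 170 steps counted.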